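The bonds to be made and broken are read by their atom labels from the reaction as drawn, `N=[C:4]=[NH:7].C[C:5](=[O:3])[OH:9]>>C[C:5]([O:3][C:4](=N)[NH2:7])=[O:9]`. The step drawn here, read from left to right, is an addition of a carboxylic acid to a carbodiimide over a ring of six, giving the O-acylisourea. The left side has two molecules. One is the parent carbodiimide, with C4 between N7 and an unlabelled nitrogen and one hydrogen on each nitrogen. The other is acetic acid, whose C5 bears a methyl group, the carbonyl oxygen O3 and the hydroxyl oxygen O9, and O9 carries H9. The right side has one molecule, the O-acylisourea, in which O3 links C5 to C4. The new bonds are C4-O3 and N7-H9, and O9-H9 breaks. N7-C4 drops to a single bond, and O3-C5 drops to a single bond as well. C5-O9 rises to a double bond, and O9 is the carbonyl oxygen of the product. N7 carries two hydrogens on the right side, and H9 is one of them. Geometries, harmonic frequencies and energies are all computed at B3LYP-D3(BJ)/def2-SVP in the gas phase; both reaction energies are taken between the separate, relaxed molecules of the two sides, the reactant side's energy being taken off the product side's; in this class two molecules become one. This step's reaction energy: -20.2 kcal/mol in electronic energy, -16.3 kcal/mol with zero-point energy; the correction is +3.9 kcal/mol. Every vibration keeps some energy even at absolute zero, its zero-point energy; two molecules end as one, so free motion has turned into further vibrations, and the product side holds more zero-point energy. Whatever the class, over 22,029 computed steps in which two molecules become one, the largest with 28 non-hydrogen atoms, the correction has a median of +4.5 kcal/mol, and four in five lie between +3.4 kcal/mol and +5.6 kcal/mol; where no class is known, add 4.5 kcal/mol to the electronic reaction energy and keep a margin of 1.1 kcal/mol. That count is mostly of cycloadditions, though, and a whole class of any kind can lie outside its margin. In this one class 49 steps are counted: median correction +2.6 kcal/mol, four fifths of them between +2.4 kcal/mol and +2.9 kcal/mol; this step lies over that range. The class's rule gives a further step's reaction energy with zero-point energy as its electronic reaction energy plus 2.6 kcal/mol, give or take 0.3 kcal/mol, that range's farthest reach from its median; it is the correction's spread that the margin measures: how accurate the reaction energy is at this level is another matter. For this step the count of molecules alone leads to -15.7 kcal/mol, the calculation to -16.3 kcal/mol: a gap of 0.6 kcal/mol, inside the count's margin of 1.1 kcal/mol. The class's rule yields -20.2 kcal/mol plus 2.6 kcal/mol, that is -17.6 kcal/mol, and leaves 1.3 kcal/mol to the computed -16.3 kcal/mol: outside the class's margin of 0.3 kcal/mol; of the two the rule by the count of molecules lands nearer.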